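Let us start with what the drawing tells us. The diene is `F[C:4]([CH:6]=[CH2:9])=[CH2:3]`: C4 carries the fluorine, C3 and C9 are the two methylene ends, and C6 bears only hydrogen. Its partner is `O=C1C=CC(=O)[CH:8]=[C:2]1Br`, a ring of six atoms with two carbonyl groups. The bromine sits on C2, C8 bears a hydrogen, and each of these two carbons stands next to one of the carbonyl carbons.

Now we draw the product, `O=C1C=CC(=O)[C@@H:8]2[CH2:9][CH:6]=[C:4](F)[CH2:3][C@:2]12Br`. C9-C8 forms and C3-C2 forms, so a new carbocycle is fused onto the old one. C6-C4 rises to a double bond. C9-C6 drops to a single bond, C4-C3 drops to a single bond, and C8-C2 drops to a single bond. At the transition state the reacting atoms make a ring of six, and the approach is endo.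

How high is the barrier? And what do we mean when we say the barrier, given that one saddle point can be quoted in several kinds of energy? We fix a convention before anything else: energies are given in electronic energy at ωB97M-V/def2-TZVP//B3LYP-D3(BJ)/def2-SVP in the gas phase, unless something else is named, and a barrier is counted from the separated molecules.

For the bare saddle point the calculation finds a barrier of 15.4 kcal/mol in electronic energy above the separated molecules at ωB97M-V/def2-TZVP//B3LYP-D3(BJ)/def2-SVP in the gas phase.

Zero-point energy is the vibrational energy that a molecule keeps even in its lowest state, one contribution from every mode. With it included we have a barrier of 16.8 kcal/mol in electronic energy with zero-point energy above the separated molecules at ωB97M-V/def2-TZVP//B3LYP-D3(BJ)/def2-SVP in the gas phase.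

What does the thermal correction do next? Here going from electronic energy to enthalpy at B3LYP-D3(BJ)/def2-SVP in the gas phase moves the barrier, counted from the separated molecules, by 0.7 kcal/mol, which counts as about the same.

Then comes the step that we keep an eye on at this board. According to the frequencies, going from electronic energy to free energy (harmonic, 1 atm) at B3LYP-D3(BJ)/def2-SVP in the gas phase raises the barrier, counted from the separated molecules, by 15.1 kcal/mol. Written out as a height, the computed value is a barrier of 30.5 kcal/mol in free energy (harmonic, 1 atm) above the separated molecules at ωB97M-V/def2-TZVP//B3LYP-D3(BJ)/def2-SVP in the gas phase.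

What about the standard state? With the other one we read a barrier of 28.6 kcal/mol in free energy (harmonic, 1 M) above the separated molecules at ωB97M-V/def2-TZVP//B3LYP-D3(BJ)/def2-SVP in the gas phase.

The last question is how the low modes are handled. Back at the former standard state, the saddle point then has a barrier of 31.0 kcal/mol in free energy (low modes after Grimme, 1 atm) above the separated molecules at ωB97M-V/def2-TZVP//B3LYP-D3(BJ)/def2-SVP in the gas phase.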